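The forecaster thought first of a carbamoyl group handed from nitrogen to carbon in a shift whose reacting atoms would close a ring of four. The structures themselves say this much. The reactant `C[C:1](=[CH2:4])[N:6](C)[C:9](N)=O` carries on N6 a methyl group, the carbonyl carbon C9 with its amino group, and the carbon C1, which bears a methyl group and is drawn with a double bond to the methylene carbon C4. In the product `C/[C:1]([CH2:4][C:9](N)=O)=[N:6]/C` the carbonyl carbon stands on C4. Between the two pictures C4-C9 forms and C9-N6 breaks. The bond C4-C1 drops to a single bond, and C1-N6 rises to a double bond. The four atoms C1, C4, C9 and N6 make up the ring of the transition state.

The forecaster reasoned that a four-centred shift of this kind would be poorly set up electronically, so that the barrier should stand above ordinary pericyclic values. It reasoned further that the amino group on C9 would make this carbon a poorer target for C4, which should keep the barrier up. Against this the forecaster judged C4 to be a reasonable nucleophilic partner, and it expected the product to be the more stable side. The forecaster concluded that the barrier should come out somewhat below that of a bare four-centred shift, since it thought that stabilisation of the product amide would develop in part at the transition state.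

For the geometry the forecaster pictured the carbonyl carbon bound to both partners at once. The new bond C4-C9 was expected to be largely though not completely made, and C9-N6 was expected to be stretched. The forecaster thought of one bond as roughly in mid-formation and the other as roughly in mid-rupture, with the two bonds at C1 expected to be in mid-exchange. From this the forecaster inferred that the transition state would be central.

Now the calculation. At the saddle point the two distances of interest come out as 2.39 Å for C4-C9 and 2.20 Å for C9-N6 at the transition state. A word on the quantities used next: the charges are IAO charges and the bond orders are of Wiberg's kind, in the IAO basis, at B3LYP-D3(BJ)/def2-SVP on the data set's geometries. The calculation gives C4-C9 with a bond order of 0.19 at the transition state and C9-N6 with a bond order of 0.22. The other two ring bonds appear as C1-N6 with a bond order of 1.19 and C4-C1 with a bond order of 1.30. On how far each of the two has come: C4-C9 has made 18% of its change in bond order, and C9-N6 has made 82% of its change in bond order. On the pair as a whole: the two forming and breaking bonds have made 50% of their change in bond order on average. The calculation also gives a synchronicity of 0.37 at the transition state. The migrating carbon and its two partners show C9 with a charge of 0.51 e at the transition state, N6 with a charge of -0.41 e and C4 with a charge of -0.40 e.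

The question of height remains, and a convention is needed for it: what follows is electronic energy at B3LYP-D3/TZVP in the gas phase wherever nothing else is named, with each barrier counted from the reactant as the data set optimised it on its own. The RGD1 data set gives the energies, at B3LYP-D3/TZVP; ours, on the set's geometries, are the bond orders and charges, at B3LYP-D3(BJ)/def2-SVP; the set assigned the saddle point to this reaction with a trained classifier, and it reports no path followed from it at a DFT level. The calculation gives an 80.1 kcal/mol barrier in electronic energy at B3LYP-D3/TZVP in the gas phase (above the reactant as the data set optimised it on its own). For the balance of the two sides it gives a reaction energy in electronic energy at B3LYP-D3/TZVP in the gas phase (between the molecules of the two sides, each as the data set optimised it on its own) that comes to 0.6 kcal/mol. The way back meets a reverse barrier of 79.5 kcal/mol in electronic energy at B3LYP-D3/TZVP in the gas phase (above the product as the data set optimised it on its own).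

The verdicts can now be taken item by item. On the forming bond: the blind forecast of 2.10 Å for C4-C9 at the transition state was 0.29 Å too short. On the breaking bond: the forecast of 1.90 Å for C9-N6 was 0.30 Å too short. On the position of the saddle point: the blind forecast that the transition state would be central holds: the saddle point is central. On the height: the blind forecast of 39.0 kcal/mol for the barrier in electronic energy at B3LYP-D3/TZVP in the gas phase (above the reactant as the data set optimised it on its own) was 41.1 kcal/mol too low.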